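Student: What happens in `COC(=O)[C:4]1=[C:1](c2cccc(F)c2)[CH2:9][C:2](=O)[O:5][CH2:3]1>>COC(=O)[C:4]([C:1](c1cccc(F)c1)=[CH2:9])=[CH2:3].O=[C:2]=[O:5]`, and how high is the barrier?

Tutor: Begin with what the drawing gives you, group by group. The starting molecule, `COC(=O)[C:4]1=[C:1](c2cccc(F)c2)[CH2:9][C:2](=O)[O:5][CH2:3]1`, has one ring of six atoms: C4, C1, C9, C2, O5 and C3. C1 carries the meta-fluorophenyl group, bonded directly to the ring. C4 carries the methyl ester group, and C1 and C4 share the one carbon-carbon double bond of the ring. C9 is a methylene group lying between C1 and the carbonyl carbon C2. C3 is a methylene group lying between C4 and the ring oxygen O5. C2 and O5 are the ester link inside the ring, which makes the molecule a lactone, and C2 also bears the carbonyl oxygen.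

Now read across the arrow. On the right the ring is gone, and two molecules stand in its place: `O=[C:2]=[O:5]` and `[CH2:3]=[C:4]([C:1](=[CH2:9])c1cccc(F)c1)C(=O)OC`. The small one is carbon dioxide, made up of C2, O5 and the carbonyl oxygen of the lactone. The large one is a diene that holds the other four ring atoms as a chain, C9, C1, C4 and C3. C1 and C4 keep their groups, and C9 and C3 become the methylene ends of the chain.

Go round the ring, bond by bond, and every one of its six bonds changes: two break, and the other four change order. C9-C2 breaks, and C3-O5 breaks. C9-C1 rises to a double bond, and C4-C3 rises to a double bond. O5-C2 rises to a double bond, and C1-C4 drops to a single bond. The aryl ring and the methyl ester group stay as drawn on both sides of the arrow.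

How high is the pass for all of this?

Energies are electronic, at B3LYP-D3(BJ)/def2-SVP; the barrier is counted from the minimum at the reactant end of the path; each number in a solvent rests on single points at the gas-phase geometries and is set against the gas phase; 0.5 kcal/mol or less counts as about the same. The calculation gives this ring opening a barrier of 38.2 kcal/mol in the gas phase. For acetonitrile, the conductor-like model lowers the barrier by 0.5 kcal/mol; SMD raises it by 0.1 kcal/mol: both count as about the same as in the gas phase. For toluene, the conductor-like model lowers the barrier by 0.2 kcal/mol; SMD raises it by 0.4 kcal/mol: both count as about the same as in the gas phase. Acetonitrile and toluene leave the barrier about where the other does, 0.3 kcal/mol apart, both in the conductor-like model. The charges are IAO charges. The labelled atoms are the six ring atoms as drawn, C1, C2, C3, C4, O5 and C9, and the bonds that change at them are the ring bonds: C9-C2 and C3-O5 break, C9-C1, C4-C3 and O5-C2 rise to double bonds, and C1-C4 drops to a single bond. The labelled atoms bear 0.23 e more charge, whatever its sign, at the transition state than at the reactant end of the path. Take 100 steps computed alike whose labelled atoms bear over 0.10 e more charge, signs aside, at the transition state: acetonitrile in the conductor-like model lowers the barrier in 73 of them, leaves it about the same in 20 and raises it in 7; this step is among the 20 with about the same barrier; in SMD acetonitrile leaves this step's barrier about the same.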